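The ring of atoms in which the bonds change holds five members at the saddle point, and all five can be picked out of the reaction as drawn: `C[N:3]=[N+:6]=[N-:2].C[C:8](C)=[CH:4]Oc1ccccc1>>C[N:3]1[N:6]=[N:2][C@@H:4](Oc2ccccc2)[C:8]1(C)C`. N3, N6 and N2 belong to `CN=[N+]=[N-]`; C8 and C4 belong to `CC(C)=COc1ccccc1`. As drawn, from left to right, this step is a 1,3-dipolar cycloaddition of an azide to an alkene.

What has to be known before any number can be trusted? To begin with, which bonds are at stake. N3, which carries a methyl group, bonds to C8, the carbon with two methyl groups. N2 bonds to C4, the carbon with the phenoxy group and a hydrogen. Two bonds form. In the same step C8-C4 drops to a single bond, and N3-N6 drops to a single bond.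

Then comes the matter of where the structures come from. The saddle point and the minima on both sides were optimised at B3LYP-D3(BJ)/def2-SVP, and every other level here is a single point on those geometries. A sceptic has three questions. How high is the barrier at each level? What does each level make of the two sides of the reaction? How far does each barrier stand from the one at the geometry's own level?

The setting, unless another is named: electronic energy, B3LYP-D3(BJ)/def2-SVP, the gas phase, with a barrier measured from the separated molecules.

The reference for all that comes is a 16.0 kcal/mol barrier at B3LYP-D3(BJ)/def2-SVP in the gas phase, in electronic energy, above the separated molecules. What does a single point at another level bring? One calculation yields a 23.9 kcal/mol barrier at B3LYP/6-31G(d)//B3LYP-D3(BJ)/def2-SVP in the gas phase, in electronic energy, above the separated molecules. The same saddle point then carries a 21.4 kcal/mol barrier at M06-2X/6-311+G(d,p)//B3LYP-D3(BJ)/def2-SVP in the gas phase, in electronic energy, above the separated molecules. On that same basis set, the next level has a 21.8 kcal/mol barrier at ωB97X-D/6-311+G(d,p)//B3LYP-D3(BJ)/def2-SVP in the gas phase, in electronic energy, above the separated molecules. Two further levels remain to be asked. One yields a 20.6 kcal/mol barrier at ωB97X-D/def2-SVP//B3LYP-D3(BJ)/def2-SVP in the gas phase, in electronic energy, above the separated molecules, and the other yields a 25.1 kcal/mol barrier at ωB97X-D/def2-TZVP//B3LYP-D3(BJ)/def2-SVP in the gas phase, in electronic energy, above the separated molecules.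

Now the two ends of the path, in the same order of levels. The reference here is a -28.4 kcal/mol reaction energy at B3LYP-D3(BJ)/def2-SVP in the gas phase, in electronic energy, between the separate, relaxed molecules of the two sides. The next level has a -20.7 kcal/mol reaction energy at B3LYP/6-31G(d)//B3LYP-D3(BJ)/def2-SVP in the gas phase, in electronic energy, between the separate, relaxed molecules of the two sides. Then comes a -32.8 kcal/mol reaction energy at M06-2X/6-311+G(d,p)//B3LYP-D3(BJ)/def2-SVP in the gas phase, in electronic energy, between the separate, relaxed molecules of the two sides. After it stands a -32.4 kcal/mol reaction energy at ωB97X-D/6-311+G(d,p)//B3LYP-D3(BJ)/def2-SVP in the gas phase, in electronic energy, between the separate, relaxed molecules of the two sides. The two remaining levels have a -35.5 kcal/mol reaction energy at ωB97X-D/def2-SVP//B3LYP-D3(BJ)/def2-SVP in the gas phase, in electronic energy, between the separate, relaxed molecules of the two sides and a -28.2 kcal/mol reaction energy at ωB97X-D/def2-TZVP//B3LYP-D3(BJ)/def2-SVP in the gas phase, in electronic energy, between the separate, relaxed molecules of the two sides.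

Back to the barrier: how far from the reference does each level stand? With B3LYP-D3(BJ)/def2-SVP as the reference, B3LYP/6-31G(d)//B3LYP-D3(BJ)/def2-SVP gives a barrier, counted from the separated molecules, that is 7.9 kcal/mol higher, in electronic energy in the gas phase. Next, with B3LYP-D3(BJ)/def2-SVP as the reference, M06-2X/6-311+G(d,p)//B3LYP-D3(BJ)/def2-SVP gives a barrier, counted from the separated molecules, that is 5.4 kcal/mol higher, in electronic energy in the gas phase. In the same way, with B3LYP-D3(BJ)/def2-SVP as the reference, ωB97X-D/6-311+G(d,p)//B3LYP-D3(BJ)/def2-SVP gives a barrier, counted from the separated molecules, that is 5.8 kcal/mol higher, in electronic energy in the gas phase. Then, with B3LYP-D3(BJ)/def2-SVP as the reference, ωB97X-D/def2-SVP//B3LYP-D3(BJ)/def2-SVP gives a barrier, counted from the separated molecules, that is 4.6 kcal/mol higher, in electronic energy in the gas phase. Finally, with B3LYP-D3(BJ)/def2-SVP as the reference, ωB97X-D/def2-TZVP//B3LYP-D3(BJ)/def2-SVP gives a barrier, counted from the separated molecules, that is 9.1 kcal/mol higher, in electronic energy in the gas phase.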